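`COC[C@@H:7](C)[CH2:3][O:5][CH:4]=[O:8]>>COC[C:7](C)=[CH2:3].[O:5]=[CH:4][OH:8]`

`CCO[C@H:7](C)[CH2:3][O:5][CH:4]=[O:8]>>CCO[C:7](C)=[CH2:3].[O:5]=[CH:4][OH:8]`

The two reactions shown share their class: either one, taken from left to right as drawn, is an ester pyrolysis (syn elimination of an acid from a carboxylic or carbonic ester).

The single change between the two structures is the group on C7: the methoxymethyl member carries a methoxymethyl group there, the ethoxy member an ethoxy group. The left-hand side of each reaction is one molecule, a formate ester in which C3 is joined to O5. The right-hand side of each holds two molecules, an alkene and formic acid. The bonds H7-C7 and C3-O5 are gone on the right-hand side, and H7-O8 is new. C7-C3 rises to a double bond, O5-C4 rises to a double bond, and C4-O8 drops to a single bond. The varied group stands on C7 on both sides, directly on an atom whose bonds change. On the right-hand side C7 is an alkene carbon bearing that group, with C3 as the methylene end. In the methoxymethyl member a methylene carbon joins the group to C7; in the ethoxy member its oxygen does.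

Right-hand side less left-hand side, taken between the separate, relaxed molecules of the two sides: that is either member's reaction energy; the same structures, those optimised in the gas phase, are used in both media; the four reaction energies are electronic energies, computed at B3LYP-D3(BJ)/def2-SVP; two reaction energies within 1.0 kcal/mol of each other are too close to call; otherwise the more negative one is named as the lower. In the gas phase the methoxymethyl member shows a reaction energy of 19.9 kcal/mol, the ethoxy member one of 12.2 kcal/mol: the ethoxy member is lower in reaction energy by 7.7 kcal/mol. In a conductor-like polarizable continuum model of acetonitrile, 16.6 kcal/mol is computed as the reaction energy of the methoxymethyl member, 9.1 kcal/mol as that of the ethoxy member: the ethoxy member is lower in reaction energy by 7.5 kcal/mol. Run the ethoxy member's reaction forwards and the methoxymethyl member's backwards, on paper: the energy of that exchange is the ethoxy member's reaction energy less the methoxymethyl member's. From the gas phase to the conductor-like model of acetonitrile, -3.3 kcal/mol is the shift of the methoxymethyl member's reaction energy and -3.1 kcal/mol that of the ethoxy member's: the difference goes from -7.7 kcal/mol to -7.5 kcal/mol, a change of 0.2 kcal/mol. For 204 counted pairs from 220 reactions of the class, the median shift of a reaction energy is 2.9 kcal/mol in size, the median change of a difference 0.4 kcal/mol; eight in ten differences change by 0.7 kcal/mol or less; of 128 pairs with a lower member in the gas phase, that member is still the lower in the conductor-like model of acetonitrile in 115, the other one in none, and the call is too close in 13; the pairs counted for the class include this pair. For one more pair from the class, carry the difference in the gas phase over unchanged; eight times out of ten the difference in the conductor-like model of acetonitrile lies within 0.7 kcal/mol of that; of the 128 ranked pairs the ranking survives in 115; one reaction energy alone shifts by 2.9 kcal/mol in the median, at least double the 0.4 kcal/mol of a difference; agreement between the two settings is counted; the accuracy of the continuum model is a separate matter. The rule, applied to this pair, misses by 0.2 kcal/mol, within the 0.7 kcal/mol allowed; in the gas phase as in the conductor-like model of acetonitrile, the lower reaction energy belongs to the ethoxy member.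

How often such an estimate holds was counted on some computed cases of the class; for further cases it may hold less often.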